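The forecaster thought of the nitro group at the first sight of `N#Cc1cccc([N:7]=[N+:9]=[N-:6])c1.C/[CH:4]=[CH:5]/[N+](=O)[O-]>>C[C@H:4]1[N:7](c2cccc(C#N)c2)[N:9]=[N:6][C@@H:5]1[N+](=O)[O-]`. The step drawn here, read from left to right, is a 1,3-dipolar cycloaddition of an azide to an alkene. Partner A is `N#Cc1cccc([N:7]=[N+:9]=[N-:6])c1`, which bears N6, N7 and N9, and partner B is `C/[CH:4]=[CH:5]/[N+](=O)[O-]`, which bears C4 and C5. Partner A carries its azide chain on an aryl ring with a cyano group, and N7 is the azide nitrogen bonded to that ring. Partner B has a methyl group on C4 and the nitro group on C5. The product is drawn with a five-membered ring. Two bonds form, N7-C4 and N6-C5, and C4-C5 and N7-N9 each drop to a single bond.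

The forecaster reasoned that the nitro group would pull density out of the double bond and leave C4 as the most electrophilic carbon. It thought that N7 and N6 would carry the largest amplitude in the occupied orbital of partner A. The forecaster concluded that pairing N7 with C4 would bring together the largest coefficients of the two partners. It reasoned that donation from partner A into the empty orbital of partner B would steer the approach. The forecaster expected N7-C4 to be clearly shorter than N6-C5 at the transition state. It argued that the nitro group would shield C5 and keep N6 at a distance. The forecaster reasoned that joining two molecules would cost entropy, and that this cost would weigh heavily on the free-energy barrier. It judged that the cyano group would weaken the donor power of the azide and add slightly to that barrier. The forecaster pictured a central transition state with both new bonds partly formed.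

The optimised saddle point is the place to look at the two new bonds. The structure has an N7-C4 distance of 2.09 Å at the transition state. The forecast of 2.08 Å for N7-C4 was 0.01 Å too short, which counts as a hit. The other new bond closes onto the carbon that bears the nitro group. There the calculation has an N6-C5 distance of 2.16 Å. The forecast of 2.35 Å for N6-C5 was 0.19 Å too long. Once the ring is closed, the structure has an N7-C4 distance of 1.47 Å at the product end of the path and an N6-C5 distance of 1.48 Å.

How much bonding stands in those two contacts at the saddle point? Bond orders are Wiberg bond orders in the IAO basis and charges are IAO charges, at B3LYP-D3(BJ)/def2-SVP. The two new links carry a bond order of 0.35 for N7-C4 at the transition state and a bond order of 0.34 for N6-C5. The old links of the two partners stand at a bond order of 1.46 for C4-C5 and a bond order of 2.12 for N9-N6. N7-C4 has covered 37% of the way to its product bond order, and N6-C5 has covered 34% of the way to its product bond order. The two forming bonds have made 36% of their change in bond order on average. The blind forecast that the transition state would be central does not hold: this is an early transition state. As for the course of the reaction, the path runs in one stage, and along the path N7-C4 and N6-C5 change together.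

The two azide nitrogens that take part can also be followed by charge. N7 starts with -0.26 e on N7 at the reactant end of the path and reaches -0.16 e on N7 at the transition state. N6 starts with -0.12 e on N6 at the reactant end of the path and stands at -0.12 e on N6 at the transition state. Across the two molecules the saddle point has a net charge of -0.01 e on partner A at the transition state and a net charge of 0.01 e on partner B at the transition state.

What remains is the cost of reaching that structure. The level is ωB97M-V/def2-TZVP//B3LYP-D3(BJ)/def2-SVP in the gas phase, the energies are given in free energy (harmonic, 1 atm) and a barrier is counted from the separated molecules, unless something else is named. The step as a whole comes with a -10.4 kcal/mol reaction energy in free energy (harmonic, 1 atm) between the separate, relaxed molecules of the two sides at ωB97M-V/def2-TZVP//B3LYP-D3(BJ)/def2-SVP in the gas phase. In the electronic part of the climb, the 20.7 kcal/mol of electronic energy to distort partner A, the 8.6 kcal/mol of electronic energy to distort partner B and the electronic interaction energy of -16.3 kcal/mol between them add up to the barrier of 13.0 kcal/mol in electronic energy above the separated molecules at B3LYP-D3(BJ)/def2-SVP in the gas phase. The last figure is a 32.4 kcal/mol barrier in free energy (harmonic, 1 atm) above the separated molecules at ωB97M-V/def2-TZVP//B3LYP-D3(BJ)/def2-SVP in the gas phase. The blind forecast of 27.0 kcal/mol for the barrier in free energy (harmonic, 1 atm) above the separated molecules at ωB97M-V/def2-TZVP//B3LYP-D3(BJ)/def2-SVP in the gas phase was 5.4 kcal/mol too low.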